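`O=[C:1]1[CH:3]=[C:6](c2ccncc2)[C@@H:2]1Cl`

I read the drawing before anything else. The reactant is a ring of four carbons. The ring atoms run C1, C3, C6, C2, and C2 joins back to C1. C1 carries the carbonyl oxygen. C2 carries a chlorine and one hydrogen. C3 carries one hydrogen. C6 carries a pyridine ring. C3 and C6 share the ring double bond. Here is the step as drawn: `O=[C:1]1[CH:3]=[C:6](c2ccncc2)[C@@H:2]1Cl>>O=[C:1]=[CH:3]/[C:6](c1ccncc1)=[CH:2]/Cl`.

As drawn, from left to right, this step is an electrocyclic ring opening of a cyclobutenone to a vinylketene.

Now I compare the two sides. C1-C2 breaks. No other bond breaks, and no atom leaves. C1-C3 rises to a double bond, so C1 ends up with double bonds to the oxygen and to C3. C6-C2 rises to a double bond. C3-C6 drops to a single bond. The pyridine ring stays on C6, and the chlorine stays on C2. That is my map of the step.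

Next I write down what a forecaster expected from these structures alone. The forecaster reasoned that opening the four-membered ring would be the main driving force. It reasoned that the pyridine ring on C6 would extend the conjugation, and that this would lower the transition state in part. The forecaster thought the chlorine on C2 would mildly lower the barrier through its outward rotation. It argued that breaking a carbon-carbon sigma bond in a four-membered ring would still be costly. The forecaster argued that the twisting would have to begin before the new pi overlap paid back much energy. The forecaster concluded that the barrier should lie somewhat below that of the bare cyclobutenone. It pictured C1-C2 only moderately stretched at the transition state, with the ring partly twisted. The forecaster concluded that the transition state should sit centrally between reactant and product. It expected a path in one stage, since only one bond would change in a single concerted motion. Those are the expectations. I fix them and move on.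

Now I need the calculation. Unless something else is named, an energy here is an electronic energy at B3LYP-D3(BJ)/def2-SVP in the gas phase, and a barrier is counted from the minimum at the reactant end of the path. By bond order is meant the Wiberg bond order in the IAO basis, by charge the IAO charge.

The bond to watch is C1-C2. I begin near the start of the stretch. At 4% of the stretch of the path in which the bonds change the electronic energy at B3LYP-D3(BJ)/def2-SVP in the gas phase is 7.9 kcal/mol above the minimum at the reactant end of the path, with C1-C2 at 1.64 Å (bond order 0.85).

Where does the transition state lie? The transition state lies at 63% of the stretch of the path in which the bonds change.

How high is it? At that saddle point the calculation gives a barrier in electronic energy above the minimum at the reactant end of the path at B3LYP-D3(BJ)/def2-SVP in the gas phase that comes to 23.1 kcal/mol. Beside it stands a barrier in electronic energy above the minimum at the reactant end of the path at ωB97M-V/def2-TZVP//B3LYP-D3(BJ)/def2-SVP in the gas phase that comes to 26.0 kcal/mol.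

On the height, the blind forecast of 26.0 kcal/mol for the barrier in electronic energy above the minimum at the reactant end of the path at B3LYP-D3(BJ)/def2-SVP in the gas phase was 2.9 kcal/mol too high. The blind forecast that the transition state would be central holds: judged by how far the bond changes have come, the transition state is central. As for the shape of the path, the forecast that the path would run in one stage holds: the path runs in one stage.

One stop remains. I go to the far end of the stretch and look at the breaking bond once again. At 99% of the stretch of the path in which the bonds change the electronic energy at B3LYP-D3(BJ)/def2-SVP in the gas phase is 13.2 kcal/mol above the minimum at the reactant end of the path, with C1-C2 at 2.49 Å (bond order 0.09). At 99% of that stretch the path is not yet at its end: the energy there lies 11.8 kcal/mol above the minimum at the product end of the path. The calculation gives a 1.4 kcal/mol reaction energy in electronic energy between the minima at the two ends of the path at B3LYP-D3(BJ)/def2-SVP in the gas phase.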